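Look at the alcohol partner, `CCC[CH2:1][OH:4]`. C1 carries the hydroxyl group, which is O4 with its hydrogen H4. C1 also carries a propyl chain and two hydrogens, of which H1 is the one that moves. Now turn to the imine partner, `Clc1ccc([N:2]=[CH2:5])cc1`. Its methylene end, C5, is double-bonded to N2, and N2 sits on a benzene ring with a chlorine at the position opposite N2.

Here is the whole change as drawn: `CCC[CH2:1][OH:4].Clc1ccc([N:2]=[CH2:5])cc1>>CCC[CH:1]=[O:4].Clc1ccc([NH:2][CH3:5])cc1`. As drawn, from left to right, this step is an uncatalysed transfer of two hydrogens from an alcohol to an imine.

Read the labels across the arrow and you can see where each atom goes. H1 moves from C1 to C5, and H4 moves from O4 to N2. So H1-C5 and H4-N2 form, and H1-C1 and O4-H4 break. Now read the heavy atoms: C1-O4 rises to a double bond, and C5-N2 drops to a single bond. C1 ends up with one hydrogen and its propyl chain, and N2 ends up with the former H4, a methyl group and the ring.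

A word on the numbers you are about to meet: here the level is B3LYP-D3(BJ)/def2-SVP in the gas phase, energies are told in electronic energy and a barrier is measured from the complex of the two partners, save where something else is named. In the same way, bond orders are Wiberg bond orders in the IAO basis and charges are IAO charges.

Now follow the path from the reactant end. Keep your eye on H4 and H1, each with the atom it leaves and the atom it joins. 24% into the stretch of the path in which the bonds change, the electronic energy at B3LYP-D3(BJ)/def2-SVP in the gas phase stands at 14.9 kcal/mol above the complex of the two partners; H1-C5 is 1.77 Å long (bond order 0.09), H4-N2 is 1.55 Å long (0.18), H1-C1 is 1.11 Å long (0.85), O4-H4 is 1.00 Å long (0.69).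

Next, the top of the climb. Where does the transition state lie? The transition state comes at 52% of the stretch of the path in which the bonds change. How high does it stand? For the climb to this saddle point the calculation has a 26.8 kcal/mol barrier above the complex of the two partners, in electronic energy at B3LYP-D3(BJ)/def2-SVP in the gas phase. Beside it stands a 33.3 kcal/mol barrier above the complex of the two partners, in electronic energy at ωB97M-V/def2-TZVP//B3LYP-D3(BJ)/def2-SVP in the gas phase. How far have the bonds come at that point? Early or late is judged here by the bond orders: on average the four forming and breaking bonds have come 48% of their way at the transition state (early under 40%, late over 60%), which makes it central; the place on the way, in per cent of the stretch, is a second measure. Along the path the bonds change in one stage.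

Go on past the saddle point and look once more at H1-C5, H4-N2, H1-C1 and O4-H4. 75% into the stretch of the path in which the bonds change, the electronic energy at B3LYP-D3(BJ)/def2-SVP in the gas phase stands at 14.2 kcal/mol above the complex of the two partners; H1-C5 is 1.18 Å long (bond order 0.76), H4-N2 is 1.04 Å long (0.76), H1-C1 is 1.61 Å long (0.18), O4-H4 is 1.53 Å long (0.13).

From the point at 75% of that stretch the energy has 28.2 kcal/mol yet to fall to the minimum at the product end of the path. The step as a whole shows a reaction energy that comes to -14.0 kcal/mol between the minima at the two ends of the path, in electronic energy at B3LYP-D3(BJ)/def2-SVP in the gas phase.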